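Question: what happens to the bonds, and at what energy cost, when the two molecules in `C1COC([C:9]#[N+:7][S-:5])O1.FC(F)(F)[N:2]=[CH2:1]>>FC(F)(F)[N:2]1[S:5][N:7]=[C:9](C2OCCO2)[CH2:1]1` react?

At the reactant end of the path no bond has started to change, and the structures are those of `C1COC([C:9]#[N+:7][S-:5])O1` and `FC(F)(F)[N:2]=[CH2:1]`. In the sulfur-bearing partner, C9 is triple-bonded to N7, and N7 is bonded to S5; N7 carries a formal positive charge and S5 a formal negative one. C9 also carries a saturated five-membered ring with two oxygen atoms, and that ring takes no part in the drawn bond changes. In the imine, C1 is a methylene end, double-bonded to N2, and N2 carries the trifluoromethyl group.

Two bonds form, as drawn: C9-C1 joins the carbon of the one partner to the methylene end of the other, and S5-N2 joins the terminal sulfur to the imine nitrogen. In the drawing, C1-N2 drops to a single bond, and C9-N7 goes from a triple to a double bond. The product `FC(F)(F)N1CC(C2OCCO2)=NS1` has a new five-membered ring of one sulfur, two nitrogens and two carbons; the trifluoromethyl group stays on one ring nitrogen, and the oxygen ring stays on one ring carbon.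

As drawn, from left to right, this step is a 1,3-dipolar cycloaddition of a nitrile sulfide to an imine. This way round is one of two ways in which these two partners could add; calculation alone does not settle which way such partners take in an experiment.

The answer has to say where the transition state lies, how high the barrier is, and how far the bond changes have come there. For the energies, what follows is electronic energy at B3LYP-D3(BJ)/def2-SVP in the gas phase, with each barrier counted from the complex of the two partners, wherever nothing else is named. For the changing bonds, the bond orders are of Wiberg's kind, in the IAO basis.

Along the path from the reactant end, the atoms to watch are C9 and C1, and S5 and N2. Where does the transition state lie? The transition state comes at 38% of the stretch of the path in which the bonds change. The bonds to look at are C9-C1 and S5-N2: 38% of the way along the stretch of the path in which the bonds change, the electronic energy at B3LYP-D3(BJ)/def2-SVP in the gas phase lies 11.3 kcal/mol above the complex of the two partners; C9-C1 measures 2.05 Å (bond order 0.38), S5-N2 measures 2.71 Å (0.23).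

How high is the barrier? The climb comes out as a barrier of 11.3 kcal/mol above the complex of the two partners, in electronic energy at B3LYP-D3(BJ)/def2-SVP in the gas phase. Beside it stands a barrier of 14.3 kcal/mol above the complex of the two partners, in electronic energy at ωB97M-V/def2-TZVP//B3LYP-D3(BJ)/def2-SVP in the gas phase.

How far have the bond changes come at the transition state? Judged by how far the bond changes have come at the transition state, 32% on average (under 40% early, over 60% late), the transition state is early; the per cent of the stretch says where it lies on the way, which is another measure. The path has a single stage.

Then the bonds to read are C9-C1 and S5-N2: 98% of the way along the stretch of the path in which the bonds change, the electronic energy at B3LYP-D3(BJ)/def2-SVP in the gas phase lies 20.6 kcal/mol below the complex of the two partners; C9-C1 measures 1.53 Å (bond order 0.97), S5-N2 measures 1.97 Å (0.81). The path goes on beyond the point at 98% of that stretch: the energy there is still 6.6 kcal/mol above the minimum at the product end of the path. The calculation gives a reaction energy of -27.2 kcal/mol between the minima at the two ends of the path, in electronic energy at B3LYP-D3(BJ)/def2-SVP in the gas phase. On the same geometries the more reliable ωB97M-V/def2-TZVP gives this step a reaction energy of -38.3 kcal/mol.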